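`C[C:5]1=[C:8](c2cccc([N+](=O)[O-])c2)[CH2:4][C:6](=[O:3])[CH2:9]1>>C[C:5]([C:8](c1cccc([N+](=O)[O-])c1)=[CH2:4])=[CH2:9].[C-:6]#[O+:3]`

`C[C:5]1=[C:8](c2ncco2)[CH2:4][C:6](=[O:3])[CH2:9]1>>C[C:5]([C:8](c1ncco1)=[CH2:4])=[CH2:9].[C-:6]#[O+:3]`

The two reactions shown share their class: either one, taken from left to right as drawn, is a cheletropic loss of carbon monoxide from a cyclic ketone to a diene.

The two structures differ at one position: C8 carries a 3-nitrophenyl group in the 3-nitrophenyl member and an oxazol-2-yl group in the oxazol-2-yl member. The left-hand side of each reaction is a single molecule, a five-membered cyclic ketone with one double bond in the ring. The right-hand side of each is two molecules, an open-chain diene and carbon monoxide. In both members, C6 is the carbonyl carbon of the ring, bonded to C4 and C9. C4-C6 and C9-C6 break, and C6 and O3 make up the carbon monoxide. C6-O3 is a double bond on the left-hand side and a triple bond on the right-hand side. C4-C8 rises to a double bond, and C5-C9 rises to a double bond; C4 and C9 are the methylene ends of the diene. C8-C5, the double bond of the ring, drops to a single bond. The changed group stands on C8 on both sides, an atom whose bonds change, and C8 is next to C4, which loses its bond to C6. The 3-nitrophenyl group is joined to C8 through a ring carbon, with its nitro group in the meta position of that ring. The oxazol-2-yl group is joined to C8 through the ring carbon between its nitrogen and its oxygen.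

Only the medium changes; the reaction energies stay electronic and at B3LYP-D3(BJ)/def2-SVP; the structures of reactants and products were optimised once, in the gas phase, and both media use them; two reaction energies within 1.0 kcal/mol of each other are too close to call; otherwise the more negative one is named as the lower; right-hand side less left-hand side, taken between the separate, relaxed molecules of the two sides: that is either member's reaction energy.

The 3-nitrophenyl member's reaction energy in the gas phase amounts to 32.7 kcal/mol, the oxazol-2-yl member's to 35.8 kcal/mol; the two differ by 3.1 kcal/mol, with the 3-nitrophenyl member the lower.

For the reaction energy in a conductor-like polarizable continuum model of acetonitrile the calculation returns 35.5 kcal/mol for the 3-nitrophenyl member and 38.3 kcal/mol for the oxazol-2-yl member; the 3-nitrophenyl member's reaction energy is the lower of the two, by 2.8 kcal/mol.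

The oxazol-2-yl member's reaction energy less the 3-nitrophenyl member's equals the energy of an exchange on paper, in which the oxazol-2-yl member's reaction runs forwards and the 3-nitrophenyl member's backwards.

Between the gas phase and the conductor-like model of acetonitrile the shifts in reaction energy are +2.8 kcal/mol for the 3-nitrophenyl member, +2.5 kcal/mol for the oxazol-2-yl member; the difference was +3.1 kcal/mol and becomes +2.8 kcal/mol: a change of 0.3 kcal/mol.

For 320 pairs from 264 reactions of the class, the median shift of a reaction energy is 2.3 kcal/mol in size, the median change of a difference 0.4 kcal/mol; eight in ten differences change by 0.9 kcal/mol or less; of 192 pairs with a lower member in the gas phase, that member is still the lower in the conductor-like model of acetonitrile in 175, the other one in none, and the call is too close in 17; this pair was itself counted.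

If a further pair from the class is to be judged, take the difference as it stands in the gas phase and use that value in the conductor-like model of acetonitrile: eight pairs out of ten stay within 0.9 kcal/mol; the lower member stays the lower in 175 of 192 pairs that can be ranked; one reaction energy alone shifts by 2.3 kcal/mol in the median, at least double the 0.4 kcal/mol of a difference; whether the continuum model is right in itself, these counts do not say.

Held against that rule, this pair's difference changes by 0.3 kcal/mol, within the rule's 0.9 kcal/mol; and the 3-nitrophenyl member keeps the lower reaction energy from the gas phase to the conductor-like model of acetonitrile.

How often such an estimate holds was counted on some computed cases of the class; for further cases it may hold less often.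

B3LYP-D3(BJ)/def2-SVP puts the gas-phase reaction energies too high: on the same geometries ωB97M-V/def2-TZVP gives +26.6 kcal/mol for the 3-nitrophenyl member and +29.1 kcal/mol for the oxazol-2-yl member.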